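When a nitro group leaves a tertiary carbon and takes a neighbouring hydrogen with it, which hydrogen goes: one from the methylene next door, or one from a methyl group? Start with the molecule, `CC[CH2:2][C:7](C)(C)[N+:5](=[O:1])[O-:6]`. You can read it straight off: C7 carries N5 of the nitro group, two methyl groups and a propyl chain, and C2 is the methylene carbon of that chain, bonded to C7. O6 and O1 are the two oxygens on N5. Which hydrogens are on offer to O6? Those on the carbons bonded to C7.

The methylene hydrogen path takes H2 from C2, and its reaction is `CC[CH2:2][C:7](C)(C)[N+:5](=[O:1])[O-:6]>>CC[CH:2]=[C:7](C)C.[N:5](=[O:1])[OH:6]`. Follow the labels. H2-C2 breaks, H2-O6 forms, C7-N5 breaks, and C2-C7 rises to a double bond. Out come the alkene `CCC=C(C)C` and `O=NO`.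

The methyl hydrogen path starts from the very same molecule, labelled this time as `CCC[C@@:7](C)([CH3:8])[N+:5](=[O:1])[O-:6]`, with C8 as one of the two methyl carbons on C7. Its reaction is `CCC[C@@:7](C)([CH3:8])[N+:5](=[O:1])[O-:6]>>CCC[C:7](C)=[CH2:8].[N:5](=[O:1])[OH:6]`. H8-C8 breaks, H8-O6 forms, C7-N5 breaks, and C8-C7 rises to a double bond. The second product is again `O=NO`, and the alkene is now `C=C(C)CCC`.

So the same kinds of bond change on both sides of the fork, and what separates the paths is which hydrogen moves and which alkene remains. Three questions stand open. What does each transition state look like? What barrier does each path have? Can the calculation separate them at all?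

Before you read the transition states, one convention: by bond order is meant the Wiberg bond order in the IAO basis, at B3LYP-D3(BJ)/def2-SVP.

Go to the top of the methylene hydrogen path. The optimised structure there has lengths of 1.29 Å for H2-O6 and 1.34 Å for H2-C2 and 2.32 Å for C7-N5 at the transition state of the methylene hydrogen path. How far has H2 travelled between its two partners? H2-O6 has made 50% of its change in bond order, and H2-C2 has made 56% of its change in bond order.

Now the other side of the fork. The methyl hydrogen path comes to lengths of 1.27 Å for H8-O6 and 1.37 Å for H8-C8 and 2.29 Å for C7-N5 at the transition state of the methyl hydrogen path. And H8, between C8 and O6? H8-O6 has made 53% of its change in bond order, and H8-C8 has made 58% of its change in bond order.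

Time for energies. What follows is electronic energy at ωB97M-V/def2-TZVP on geometries from B3LYP-D3(BJ)/def2-SVP in the gas phase wherever nothing else is named, with each barrier counted from the reactant at its lowest located minimum. How high does each path go? In the calculation, the barrier in electronic energy above the reactant at its lowest located minimum at ωB97M-V/def2-TZVP//B3LYP-D3(BJ)/def2-SVP in the gas phase on the methylene hydrogen path, 46.3 kcal/mol, and that on the methyl hydrogen path, 45.7 kcal/mol, are about the same. What is the separation, as one number? The barrier in electronic energy above the reactant at its lowest located minimum at ωB97M-V/def2-TZVP//B3LYP-D3(BJ)/def2-SVP in the gas phase of the methyl hydrogen path and that of the methylene hydrogen path lie 0.6 kcal/mol apart, which counts as about the same.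

Back, then, to the question you began with. The methyl hydrogen path and the methylene hydrogen path lie too close to name a winner.

What can you say of the two saddle points side by side? Look at the departing nitro group: the two paths are about the same in the C7-N5 distance and the share of its change in bond order that C7-N5 has made, all at the transition state. Where on its path does each saddle point stand? The transition state is late in both paths. Inside the methylene hydrogen path, how do the breaking bond to nitrogen and the new bond to oxygen compare? At the transition state of the methylene hydrogen path, C7-N5 is further along than H2-O6.

And the far side of the fork, the separated products? The reaction energy in electronic energy between the separate, relaxed molecules of the two sides at ωB97M-V/def2-TZVP//B3LYP-D3(BJ)/def2-SVP in the gas phase on the methylene hydrogen path, 22.7 kcal/mol, and that on the methyl hydrogen path, 23.5 kcal/mol, are about the same.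

Finally, set the barriers you have met beside those from the geometry optimisation: the barrier in electronic energy above the reactant at its lowest located minimum at B3LYP-D3(BJ)/def2-SVP in the gas phase on the methylene hydrogen path, 43.1 kcal/mol, and that on the methyl hydrogen path, 42.9 kcal/mol, are about the same.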